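Question: which bonds change in the step `N[C:5]1=[C:7](O)C[O:4][C:9]1=O>>N[C:5](=[C:9]=O)[C:7]1(O)C[O:4]1`, and how far is its barrier corrected? This step is classed by the bonds that change in it: a carbon-oxygen bond forms, a carbon-oxygen bond breaks, a carbon-carbon single bond becomes a double bond and a carbon-carbon double bond becomes a single bond; the other members are steps that start from one molecule, taken from two public data sets and computed anew, that share this pattern. Of a structure only the changing bonds, and which of them have an atom in common, decide on membership; 10 non-hydrogen atoms is the largest member's size.

In the reactant an amino group sits on C5 and a hydroxyl group on C7, and these two carbons share the double bond of the ring. Next to C5 stands C9, the carbonyl carbon of an ester group whose second oxygen is O4. A methylene carbon links O4 to C7, which closes a five-membered ring of C5, C7, the methylene carbon, O4 and C9: the reactant is a cyclic ester. In the step, C9-O4 breaks and C7-O4 forms. C7-C5 drops to a single bond, and C9-C5 rises to a double bond. At the saddle point the reacting atoms C5, C7, O4 and C9 form a ring of four atoms. New in the product is a three-membered epoxide ring of O4, C7 and the methylene carbon; C7 bears the hydroxyl group and a single bond to C5, while C5 bears the amino group and belongs to a ketene whose central carbon is C9.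

In this class one molecule passes through the saddle point; level, geometries and harmonic frequencies: B3LYP-D3(BJ)/def2-SVP, gas phase; both barriers count from the minimum at the reactant end of the path. The energy that vibrations keep at absolute zero, the zero-point energy, differs between starting point and saddle point: that difference is added to the electronic barrier. With zero-point energy the barrier of this step reads 68.6 kcal/mol, in electronic energy 70.6 kcal/mol: they differ by the correction, -2.0 kcal/mol. Four in five of 284 counted steps of the class show a correction from -3.2 kcal/mol to -1.6 kcal/mol, median -2.5 kcal/mol; this step's correction lies inside that range. With only the electronic barrier of a further step in hand: take off 2.5 kcal/mol, keep 0.9 kcal/mol as margin; at least four of five counted steps lay inside. 70.6 kcal/mol less 2.5 kcal/mol leaves 68.1 kcal/mol; computed: 68.6 kcal/mol; the gap, 0.5 kcal/mol, lies inside the margin.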